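I have one bond to make and one to break in `C/[CH:5]=[C:9](\N)[CH:8](C)[OH:4]>>C[CH:5]([OH:4])/[C:9](N)=[CH:8]\C`: C5-O4 forms and C8-O4 breaks. I write the skeleton out in words to keep the atoms straight. O4 is the hydroxyl oxygen. In the reactant it is bonded to C8, and C8 also carries a methyl group and a hydrogen. C8 is joined to C9. C9 carries the amino group and is double-bonded to C5. C5 carries the other methyl group and a hydrogen.

Now the product. O4 is bonded to C5, and C5 still has its methyl group and its hydrogen. C8 keeps its methyl group and its hydrogen. C9 holds the amino group on both sides of the arrow. So the hydroxyl group moves from one end of a three-carbon chain to the other end, and the oxygen keeps its own hydrogen on the way.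

That fixes the other two changes. C9-C5 drops to a single bond. C8-C9 rises to a double bond. As drawn, each end of the chain carries one methyl group and one hydrogen. At the transition state the reacting atoms form a ring of four atoms: O4, C8, C9 and C5. I count them again: one oxygen and three carbons.

The drawing stops there, and the energy along the path is still open. What follows is electronic energy at B3LYP-D3(BJ)/def2-SVP in the gas phase wherever nothing else is named, with each barrier counted from the minimum at the reactant end of the path. The bond orders are of Wiberg's kind, in the IAO basis and the charges are IAO charges.

I take C5-O4 and C8-O4 as my two gauges. 26% into the stretch of the path in which the bonds change, the electronic energy at B3LYP-D3(BJ)/def2-SVP in the gas phase stands at 55.6 kcal/mol above the minimum at the reactant end of the path; C5-O4 is 2.39 Å long (bond order 0.12), C8-O4 is 1.93 Å long (0.70).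

Where does the transition state lie? The transition state comes at 51% of the stretch of the path in which the bonds change.

And by the change in bond order, what kind of transition state is it? The two forming and breaking bonds have made 51% of their change in bond order at the transition state, on average: by that measure (under 40% early, over 60% late) it is central; where it lies on the way, in per cent of the stretch, is another measure.

How high is the saddle point? The calculation finds a 72.5 kcal/mol barrier in electronic energy above the minimum at the reactant end of the path at B3LYP-D3(BJ)/def2-SVP in the gas phase, and beside it stands a 72.6 kcal/mol barrier in electronic energy above the minimum at the reactant end of the path at ωB97M-V/def2-TZVP//B3LYP-D3(BJ)/def2-SVP in the gas phase.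

At the saddle point I look at O4 again, between C5 and C8. 51% into the stretch of the path in which the bonds change, the electronic energy at B3LYP-D3(BJ)/def2-SVP in the gas phase stands at 72.5 kcal/mol above the minimum at the reactant end of the path; C5-O4 is 2.23 Å long (bond order 0.37), C8-O4 is 2.24 Å long (0.36).

At 51% of that stretch the path is not yet at its end: the energy there lies 73.6 kcal/mol above the minimum at the product end of the path. The calculation gives a reaction energy of -1.1 kcal/mol in electronic energy between the minima at the two ends of the path at B3LYP-D3(BJ)/def2-SVP in the gas phase.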